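`Brc1ccc([C:6]2(c3ccc(Br)cc3)[N:4]=[N:9][CH2:2][S:1]2)cc1`

The question is how high the barrier of the step below stands at each of several levels of theory, on the same optimised structures, and how far each number lies from the barrier at the level of those structures.

Two bonds have to break, C2-N9 and N4-C6, in the step `Brc1ccc([C:6]2(c3ccc(Br)cc3)[N:4]=[N:9][CH2:2][S:1]2)cc1>>Brc1ccc([C-:6](c2ccc(Br)cc2)[S+:1]=[CH2:2])cc1.[N:4]#[N:9]`. No bond between previously unbonded atoms forms as drawn. Both breaking bonds belong to the five-membered ring of `Brc1ccc([C:6]2(c3ccc(Br)cc3)[N:4]=[N:9][CH2:2][S:1]2)cc1`, which runs through S1, C2, N9, N4 and C6. C6 carries two bromophenyl groups, and C2 is a methylene carbon between S1 and N9. With those two bonds gone, N9 and N4 leave as `[N:4]#[N:9]`, and N9-N4 rises from a double to a triple bond. The other fragment is `[CH2:2]=[S+:1][C-:6](c1ccc(Br)cc1)c1ccc(Br)cc1`, where S1 is still bonded to C2 and C6. There C2-S1 rises to a double bond, S1 bears a formal positive charge and C6 a formal negative one.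

As drawn, from left to right, this step is a loss of dinitrogen from a 2,5-dihydro-1,3,4-thiadiazole to a reactive thiocarbonyl ylide, which goes on to a thiirane in the Barton-Kellogg olefination.

The saddle point and the minima on both sides were optimised at B3LYP-D3(BJ)/def2-SVP, and every other level is a single point on those structures. How high is the saddle point above the reactant? What do the single points give for it? How far does each of them lie from the geometry's own level? The level is B3LYP-D3(BJ)/def2-SVP in the gas phase and the energies are given in electronic energy, unless something else is named; a barrier is counted from the reactant at its lowest located minimum.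

The climb from `Brc1ccc(C2(c3ccc(Br)cc3)N=NCS2)cc1` to the saddle point comes out as a 19.4 kcal/mol barrier in electronic energy above the reactant at its lowest located minimum at B3LYP-D3(BJ)/def2-SVP in the gas phase. The first single point gives the step a 20.1 kcal/mol barrier in electronic energy above the reactant at its lowest located minimum at B3LYP/6-31G(d)//B3LYP-D3(BJ)/def2-SVP in the gas phase. A second basis set with the same functional assigns it a 20.3 kcal/mol barrier in electronic energy above the reactant at its lowest located minimum at B3LYP/def2-SVP//B3LYP-D3(BJ)/def2-SVP in the gas phase. On that basis set, another functional yields a 25.1 kcal/mol barrier in electronic energy above the reactant at its lowest located minimum at PBE0-D3(BJ)/def2-SVP//B3LYP-D3(BJ)/def2-SVP in the gas phase. The last single point has a different functional and a different basis set, and it returns a 22.3 kcal/mol barrier in electronic energy above the reactant at its lowest located minimum at M06-2X/def2-TZVP//B3LYP-D3(BJ)/def2-SVP in the gas phase.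

What separates the two sides of the step, `Brc1ccc(C2(c3ccc(Br)cc3)N=NCS2)cc1` on the left and the two fragments on the right? The geometry's own level assigns a 2.8 kcal/mol reaction energy in electronic energy between the separate, relaxed molecules of the two sides at B3LYP-D3(BJ)/def2-SVP in the gas phase. The first single point assigns a 1.3 kcal/mol reaction energy in electronic energy between the separate, relaxed molecules of the two sides at B3LYP/6-31G(d)//B3LYP-D3(BJ)/def2-SVP in the gas phase. The second has a -2.4 kcal/mol reaction energy in electronic energy between the separate, relaxed molecules of the two sides at B3LYP/def2-SVP//B3LYP-D3(BJ)/def2-SVP in the gas phase. The third comes out at a 9.8 kcal/mol reaction energy in electronic energy between the separate, relaxed molecules of the two sides at PBE0-D3(BJ)/def2-SVP//B3LYP-D3(BJ)/def2-SVP in the gas phase. The fourth stands at a -3.9 kcal/mol reaction energy in electronic energy between the separate, relaxed molecules of the two sides at M06-2X/def2-TZVP//B3LYP-D3(BJ)/def2-SVP in the gas phase.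

Now each single point is set against the geometry's own level, in the same sequence of levels. In electronic energy in the gas phase, the change from B3LYP-D3(BJ)/def2-SVP to B3LYP/6-31G(d)//B3LYP-D3(BJ)/def2-SVP moves the barrier, counted from the reactant at its lowest located minimum, by 0.7 kcal/mol, which counts as about the same. For the second basis set, in electronic energy in the gas phase, the change from B3LYP-D3(BJ)/def2-SVP to B3LYP/def2-SVP//B3LYP-D3(BJ)/def2-SVP moves the barrier, counted from the reactant at its lowest located minimum, by 0.9 kcal/mol, which counts as about the same. With the other functional on that basis set, in electronic energy in the gas phase, the change from B3LYP-D3(BJ)/def2-SVP to PBE0-D3(BJ)/def2-SVP//B3LYP-D3(BJ)/def2-SVP raises the barrier, counted from the reactant at its lowest located minimum, by 5.7 kcal/mol. For the last single point, in electronic energy in the gas phase, the change from B3LYP-D3(BJ)/def2-SVP to M06-2X/def2-TZVP//B3LYP-D3(BJ)/def2-SVP raises the barrier, counted from the reactant at its lowest located minimum, by 2.9 kcal/mol.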